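`C[C@@:7]1(c2ccncc2)[CH2:3][CH:1]=[N:6]1`

How far has C3-C7 stretched at the transition state of `C[C@@:7]1(c2ccncc2)[CH2:3][CH:1]=[N:6]1>>C/[C:7](c1ccncc1)=[N:6]\[CH:1]=[CH2:3]`, and how high does that point lie? The step drawn here, read from left to right, is a four-electron ring opening of a 1-azetine.

Start with the drawn reactant. It holds a four-membered ring with one nitrogen atom in it. Going round this ring, the atoms are C7, C3, C1 and N6. C7 carries a methyl group and a pyridine ring, C3 is a methylene group, and C1 bears one hydrogen and is double-bonded to N6. In the drawn product the chain is open, with the methyl and pyridine groups still on C7.

Which bonds have to change? One bond breaks, C3-C7. C3-C1 rises to a double bond. N6-C7 also rises to a double bond, and C1-N6 drops to a single bond. This leaves three questions. How far has the breaking bond gone at the saddle point, where do the other three ring bonds stand, and does charge move between C3 and C7 as they part?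

In what follows, the charges are IAO charges and the bond orders are of Wiberg's kind, in the IAO basis, at B3LYP-D3(BJ)/def2-SVP. The saddle point is a true one, with a single imaginary frequency of 603i cm-1. The optimised structures have a C3-C7 distance of 1.57 Å at the reactant end of the path and a C3-C7 distance of 2.17 Å at the transition state. The same structure has C3-C7 with a bond order of 0.52, and C3-C7 stands at 49% of its change in bond order. The other ring bonds appear as C3-C1 with a bond order of 1.32, N6-C7 with a bond order of 1.25 and C1-N6 with a bond order of 1.62.

Now the two ends of the breaking bond. The calculation has C3 with a charge of -0.29 e at the reactant end of the path and C3 with a charge of -0.36 e at the transition state. For the other end it has C7 with a charge of 0.15 e at the reactant end of the path and C7 with a charge of 0.19 e at the transition state.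

Where does this point lie between reactant and product? The transition state is central, and the path has a single stage.

How high is it, and where does the step end? Here barriers are counted from the reactant at its lowest located minimum; unless something else is named they are given in electronic energy, in the gas phase, at M06-2X/def2-TZVP//B3LYP-D3(BJ)/def2-SVP. The climb comes out as a barrier of 35.9 kcal/mol in electronic energy above the reactant at its lowest located minimum at M06-2X/def2-TZVP//B3LYP-D3(BJ)/def2-SVP in the gas phase. The step closes with a -7.4 kcal/mol reaction energy in electronic energy between the separate, relaxed molecules of the two sides at M06-2X/def2-TZVP//B3LYP-D3(BJ)/def2-SVP in the gas phase.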